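`C1CC1[N+:2](=[CH2:9])[O-:1].FC(F)C[C:8]#[CH:5]`

On the dipole side nothing changes from member to member. The molecule is `[CH2:9]=[N+:2]([O-:1])C1CC1`: a three-membered carbon ring sits on N2, and N2 also carries the oxygen O1 and the methylene end C9. N2 bears the positive formal charge and O1 the negative one. The other partner is a terminal alkyne. Its end carbon C5 bears a hydrogen, its inner carbon C8 bears a methylene, and the group that varies hangs on that methylene. The four alkynes are `C#CCC(F)F` for the difluoromethyl member, `C#CCc1ncco1` for the oxazol-2-yl member, `C#CCOC(F)(F)F` for the trifluoromethoxy member and `C#CCC(F)(F)F` for the trifluoromethyl member.

Which bonds change? The difluoromethyl member, drawn with its reacting atoms labelled, stands for all four: `C1CC1[N+:2](=[CH2:9])[O-:1].FC(F)C[C:8]#[CH:5]>>FC(F)C[C:8]1=[CH:5][O:1][N:2](C2CC2)[CH2:9]1`. Two bonds form, C9-C8 and O1-C5, while C9-N2 drops to a single bond and C5-C8 drops from a triple to a double bond. The reacting atoms form a ring of five atoms at the transition state, and the product carries the ring of O1, N2, C9, C8 and C5.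

Where does the variation sit? In every member the group stands one methylene away from C8, so no varied atom is bonded to a reacting atom. The difluoromethyl and trifluoromethyl groups reach that methylene through a carbon that bears fluorine, two fluorines in one and three in the other. The trifluoromethoxy group reaches it through an oxygen, with three fluorines on the carbon beyond. The oxazol-2-yl group reaches it through the ring carbon between the ring nitrogen and the ring oxygen, and it carries no fluorine.

What order of barriers should these groups give? The forecaster reasoned that the group could act on the triple bond only by an inductive pull through the methylene. It expected that a more electron-poor alkyne should react with a lower barrier. The forecaster judged that the trifluoromethoxy group would pull hardest with its oxygen on the methylene. The trifluoromethyl group should come next, and the difluoromethyl group should follow it with one fluorine fewer. The oxazol-2-yl ring should leave the alkyne the most electron-rich of the four. The barriers were thus expected to climb in that sequence.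

How high are the barriers? The setting, unless another is named: electronic energy, ωB97M-V/def2-TZVP//B3LYP-D3(BJ)/def2-SVP, the gas phase, with a barrier measured from the separated molecules. The blind forecast that the barriers would rise in the order the trifluoromethoxy member, the trifluoromethyl member, the difluoromethyl member and the oxazol-2-yl member does not hold: in rising order of the barrier in electronic energy above the separated molecules at ωB97M-V/def2-TZVP//B3LYP-D3(BJ)/def2-SVP in the gas phase: the trifluoromethoxy member, 12.3 kcal/mol, and the oxazol-2-yl member, 12.6 kcal/mol, about the same; the trifluoromethyl member, 13.7 kcal/mol, and the difluoromethyl member, 13.8 kcal/mol, about the same. Across the series the calculation gives a range of 1.5 kcal/mol between the lowest and the highest value of the barrier in electronic energy above the separated molecules at ωB97M-V/def2-TZVP//B3LYP-D3(BJ)/def2-SVP in the gas phase in the series. A second set of barriers has a range of 1.2 kcal/mol between the lowest and the highest value of the barrier in electronic energy above the separated molecules at B3LYP-D3(BJ)/def2-SVP in the gas phase in the series.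

Does the reaction energy go along with the barrier? In rising order of the reaction energy in electronic energy between the separate, relaxed molecules of the two sides at ωB97M-V/def2-TZVP//B3LYP-D3(BJ)/def2-SVP in the gas phase: the trifluoromethoxy member, -53.9 kcal/mol; the trifluoromethyl member, -51.9 kcal/mol, and the oxazol-2-yl member, -51.5 kcal/mol, and the difluoromethyl member, -51.2 kcal/mol, about the same.

What does the forming bond to C8 look like at the transition state? The optimised structures show C9-C8 at 2.14 Å at the transition state of the difluoromethyl member and C9-C8 at 2.13 Å at the transition state of the oxazol-2-yl member. The other two members have C9-C8 at 2.17 Å at the transition state of the trifluoromethyl member and C9-C8 at 2.22 Å at the transition state of the trifluoromethoxy member. Does that distance go along with the barrier? Among the four members, in two of the three pairs that differ in both, the lower barrier in electronic energy above the separated molecules at ωB97M-V/def2-TZVP//B3LYP-D3(BJ)/def2-SVP in the gas phase goes with the longer C9-C8 distance at the transition state, in the other one with the shorter: the two do not go one way together; in one further pair the barrier differs though that distance does not.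

Charges are IAO charges and bond orders are Wiberg bond orders in the IAO basis, at B3LYP-D3(BJ)/def2-SVP. How far have the two new bonds come? The transition state is early in all four members. On average the two forming bonds stand at 32% of their change in bond order at the transition state of the trifluoromethoxy member, and on average the two forming bonds stand at 33% of their change in bond order at the transition state of the trifluoromethyl member. On average the two forming bonds stand at 33% of their change in bond order at the transition state of the difluoromethyl member, and on average the two forming bonds stand at 34% of their change in bond order at the transition state of the oxazol-2-yl member. At the transition state of the trifluoromethoxy member, C9-C8 and O1-C5 are about equally far along.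

How evenly do the two bonds change? The calculation has a synchronicity of 0.97 at the transition state of the trifluoromethoxy member and a synchronicity of 0.92 at the transition state of the trifluoromethyl member. Beside these stand a synchronicity of 0.90 at the transition state of the difluoromethyl member and a synchronicity of 0.90 at the transition state of the oxazol-2-yl member.

Which charge does C8 carry, the atom next to the methylene? Two of the members have -0.10 e on C8 at the transition state of the difluoromethyl member and -0.09 e on C8 at the transition state of the oxazol-2-yl member. The remaining two have -0.10 e on C8 at the transition state of the trifluoromethyl member and -0.12 e on C8 at the transition state of the trifluoromethoxy member.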